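Bonds first, and I want the whole step in front of me: `[CoH:1]<-1(<-[C-:4]#[O+])(<-[C-]#[O+])(<-[C-]#[O+])<-[CH:2](=[CH2:3]1)[C@]1(C[C@@H]2C(C[C@@H]1C(=C)C(=O)OC)=C(C(N2)=O)C)C>>[Co:1](<-[C-]#[O+])(<-[C-:4]#[O+])(<-[C-]#[O+])[C@@H:2]([C@@]1(C)C[C@@H]2C(=C(C)C(=O)N2)C[C@@H]1C(=C)C(OC)=O)[CH3:3]`. C3-H1 forms, and Co1-H1 and Co1-C3 pass into an agostic contact. What happens here is a hydride shift from cobalt to the end carbon of a bound alkene. Now I read what sits on the metal. The ligands on Co1 at the start include three carbon monoxide ligands. C4 is the labelled carbon of one of them. Beside those I find H1 on Co1, and the alkene of C2 and C3 held side-on. C3 is the bare end of that alkene. C2 carries the rest of the molecule through a ring carbon that also holds a methyl group. That ring has six members, and a five-membered lactam is fused to it. A second alkene hangs from the ring, and it carries a methyl ester. No other reactive group of the molecule was examined. I look at the other half of the drawing. There C2 sits on Co1 as an alkyl carbon, C3 is a methyl group, and the carbonyls remain on the metal. This is one step of the cycle, from a complex treated as formed. The drawing leaves me with questions. Does C3 really let go of the metal? How does the alkene sit as the hydrogen travels? Where does C4 go? Which spin state does the complex carry? Were other arrangements of the ligands tried? I need to settle where my values come from. Both energies and geometries were produced by the neural network potential OrbMol v2; OrbMol v2 was fitted to ωB97M-V/def2-TZVPD, and a small network trained at that level on similar steps corrected both geometries and energies. Now the answers, one by one. It is not drawn, but at the end H1 and C3 are still held by Co1, an agostic contact. At the start the alkene lies across the line from Co1 to H1, and at the saddle point it is still partly turned. At the start C4 stands opposite H1 on Co1, and at the end it stands beside H1. All three points were treated with paired spins, as a singlet. Forms with the ligands rearranged were not computed. I follow the travelling hydrogen through its contacts. Co1-H1 is 1.46 Å in the starting form, 1.50 Å at the top of the barrier and 1.73 Å in the final form. C3-H1 is 1.57 Å at the top of the barrier and 1.16 Å in the final form. Then I turn to the end carbon on the metal. Co1-C3 comes to 2.07 Å at the top of the barrier, against 2.05 Å in the starting form and 2.19 Å in the final form. C2-C3 comes to 1.42 Å at the top of the barrier, against 1.39 Å in the starting form and 1.51 Å in the final form. The inner alkene carbon comes next. Co1-C2 is 2.08 Å at the top of the barrier and 1.99 Å in the final form. Two angles complete the shape. The angle Co1-H1-C3 is 85° at the top of the barrier. At the top of the barrier the angle C2-Co1-H1 comes to 82°. Last come the energies. Gas-phase electronic energy is meant, counted from the starting form. I read a climb of 10.2 kcal/mol to the saddle point. The barrier belongs to a single initial conformer. I also note a barrier of 9.1 kcal/mol for the way back. Counted from the start, the final form is 1.1 kcal/mol higher. Electronic energies contain no zero-point energy, while a hydrogen moves in this step. The calculation did not choose which carbon ends on cobalt; the drawing set it.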